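`COc1ccc(-c2ccc[c:4]([C:6](=O)[N:7]=[N+:1]=[N-:5])c2)cc1`

The reacting end of the molecule is an acyl azide: the ring carbon C4 bears the carbonyl carbon C6, and C6 carries a doubly bonded oxygen and the azide chain N7, N1, N5. As drawn, that chain has a positive formal charge on the central nitrogen N1 and a negative formal charge on the terminal nitrogen N5, while N7 is singly bonded to C6 and doubly bonded to N1. C4 belongs to a benzene ring, and the two ring positions next to it hold hydrogen atoms. The same ring carries a para-methoxyphenyl group at the position meta to C4. The reaction as drawn is `COc1ccc(-c2ccc[c:4]([C:6](=O)[N:7]=[N+:1]=[N-:5])c2)cc1>>COc1ccc(-c2ccc[c:4]([N:7]=[C:6]=O)c2)cc1.[N:1]#[N:5]`. As drawn, from left to right, this step is a Curtius rearrangement.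

One reactant molecule gives two product molecules. Two bonds break in this step: C4-C6 breaks, parting the ring carbon from the carbonyl carbon, and N7-N1 breaks, parting the terminal pair of nitrogens from the azide chain. One bond forms: C4-N7 is the new bond, and it joins N7 to the ring carbon. C6-N7 rises to a double bond, and N1-N5 rises to a triple bond, so that N1 and N5 leave as dinitrogen. The ring now bears an isocyanate group in place of the acyl azide: C4 carries N7, and C6 stands between N7 and the oxygen with a double bond to each. The bond from C6 to oxygen is drawn double on both sides, and the methoxyphenyl group is drawn unchanged.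

Barriers from the reactant at its lowest located minimum, in electronic energy, in the gas phase, on geometries optimised at B3LYP-D3(BJ)/def2-SVP. This step's barrier reads 35.9 kcal/mol at M06-2X/def2-TZVP and 31.7 kcal/mol at ωB97M-V/def2-TZVP, a move by -4.2 kcal/mol. Among the 203 steps of its class computed alike the median move is -3.8 kcal/mol; between -4.3 kcal/mol and -3.4 kcal/mol lie eight of ten: this step lies inside that span. A next step of this class computed alike: its barrier at M06-2X/def2-TZVP plus the class's median, give or take 0.5 kcal/mol, is what to expect at ωB97M-V/def2-TZVP: it held in eight of ten or more of these steps. On this step itself 35.9 kcal/mol with the median added gives 32.1 kcal/mol, 0.4 kcal/mol from the 31.7 kcal/mol at ωB97M-V/def2-TZVP: within that allowance.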